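In `C[N+:6](=[CH2:2])[N-:7]C(=O)C(F)(F)F.Cl[C:9]#[CH:3]>>C[N:6]1[CH2:2][CH:3]=[C:9](Cl)[N:7]1C(=O)C(F)(F)F`, the nitrogen N6 carries a methyl group and a formal positive charge and is double-bonded to the methylene carbon C2, while its neighbour N7 carries a formal negative charge and a trifluoroacetyl group. The step drawn here, read from left to right, is a 1,3-dipolar cycloaddition of an azomethine imine to an alkyne. The left side holds two molecules. The azomethine imine `[CH2:2]=[N+:6](C)[N-:7]C(=O)C(F)(F)F` supplies the three-atom chain C2, N6, N7, whose ends are C2 and N7. The alkyne `[CH:3]#[C:9]Cl` supplies the triple bond C3-C9, with one hydrogen on C3 and the chlorine on C9. The right side holds one neutral molecule, `C[N:6]1[CH2:2][CH:3]=[C:9](Cl)[N:7]1C(=O)C(F)(F)F`, with a five-membered ring of N6, C2, C3, C9 and N7. Two bonds are new on the product side: C2-C3 forms between the methylene carbon and the hydrogen-bearing alkyne carbon, and N7-C9 forms between the acylated nitrogen and the chlorine-bearing alkyne carbon. Nothing breaks outright as drawn: C2-N6 drops to a single bond, and C3-C9 drops to a double bond. The two formal charges of the left side are absent on the right, where N6 and N7 are both neutral. The geometries come from B3LYP-D3(BJ)/def2-SVP and stay the same at both levels; a reaction energy is the difference between the separate, relaxed molecules of the two sides; the energies are electronic, in the gas phase. This step's reaction energy reads -54.8 kcal/mol at B3LYP/def2-SVP and -62.4 kcal/mol at B3LYP-D3(BJ)/def2-SVP: the reaction energy shifts by -7.6 kcal/mol. For this class (137 counted steps), shifts run from -9.4 kcal/mol to -6.8 kcal/mol in eight cases of ten, with a median of -7.9 kcal/mol; this step is among those counted and lies inside that span. For a further step in this class, the class's rule gives that step's reaction energy at B3LYP-D3(BJ)/def2-SVP as the one at B3LYP/def2-SVP less 7.9 kcal/mol, usually to within 1.5 kcal/mol (how far that span reaches from its median); such a margin covers the move from one level to the other and says nothing of the error left at the second. This step by the rule: -54.8 kcal/mol less 7.9 kcal/mol comes to -62.7 kcal/mol, against -62.4 kcal/mol at B3LYP-D3(BJ)/def2-SVP; the difference, 0.3 kcal/mol, is inside the margin.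

How often such an estimate holds was counted on some computed cases of the class; for further cases it may hold less often.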